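Let us start with the ring as we draw it on the board, `CC(C)C[C:1]1=[CH:3][CH2:8]O[CH2:4]1`. It has five members: C1, C3, C8, the oxygen and C4. The oxygen stands between C8 and C4, and each of those two carbons is a methylene carbon, with H8 on C8 and H4 on C4 as the named hydrogens. C1 carries the isobutyl group and is bonded to C4, so the side chain stands right next to one of the carbons that lose a hydrogen. C3 carries one hydrogen and is bonded to C8.

Now we compare the two sides. H8-C8 and C4-H4 break, and H8-H4 forms. In the ring, C3-C1 drops to a single bond, while C8-C3 and C1-C4 each rise to a double bond. The ring ends up as `CC(C)Cc1ccoc1`, and the two hydrogens leave as `[H][H]`.

As drawn, from left to right, this step is a loss of dihydrogen from a five-membered ring (a 1,4-elimination across the ring).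

We have one set of structures for this step: the saddle point and the minima on both sides were optimised at B3LYP-D3(BJ)/def2-SVP, and every other level is a single point on those structures. What is open? How high does the saddle point stand above the reactant? How far does that number differ from level to level? And what lies between the two sides at each level?

Barriers are counted from the reactant at its lowest located minimum; unless something else is named they are given in electronic energy, in the gas phase, at B3LYP-D3(BJ)/def2-SVP.

We take the single points in turn, and we write down each shift before the barrier itself. Set against B3LYP-D3(BJ)/def2-SVP, B3LYP/6-31G(d)//B3LYP-D3(BJ)/def2-SVP raises the barrier, counted from the reactant at its lowest located minimum, by 5.0 kcal/mol, both in electronic energy in the gas phase. And the second single point? Set against B3LYP-D3(BJ)/def2-SVP, PBE0-D3(BJ)/def2-SVP//B3LYP-D3(BJ)/def2-SVP moves the barrier, counted from the reactant at its lowest located minimum, by 0.9 kcal/mol, which counts as about the same, both in electronic energy in the gas phase.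

Now the barriers themselves. For this one saddle point, the barrier in electronic energy above the reactant at its lowest located minimum in the gas phase, always with the saddle point and the minima on both sides as optimised at B3LYP-D3(BJ)/def2-SVP, comes to 50.9 kcal/mol at B3LYP-D3(BJ)/def2-SVP, 55.9 kcal/mol at B3LYP/6-31G(d) and 50.1 kcal/mol at PBE0-D3(BJ)/def2-SVP.

That leaves the two ends of the step, the ring on the left and its two products on the right. At the level of the geometries, the calculation gives a reaction energy of 13.4 kcal/mol in electronic energy between the separate, relaxed molecules of the two sides at B3LYP-D3(BJ)/def2-SVP in the gas phase. The first single point brings a reaction energy of 13.4 kcal/mol in electronic energy between the separate, relaxed molecules of the two sides at B3LYP/6-31G(d)//B3LYP-D3(BJ)/def2-SVP in the gas phase. The second single point brings a reaction energy of 16.6 kcal/mol in electronic energy between the separate, relaxed molecules of the two sides at PBE0-D3(BJ)/def2-SVP//B3LYP-D3(BJ)/def2-SVP in the gas phase.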